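What is the barrier of the step below in each of two calculations on one set of geometries, and what is to be allowed for on a next step of its class?

The groups on and next to the reacting atoms can be read off the reaction as drawn: `[CH3:9][OH:8].c1cc(C[CH:5]=[O:2])ccn1>>[CH2:9]=[O:8].c1cc(C[CH2:5][OH:2])ccn1`. The step drawn here, read from left to right, is an uncatalysed transfer of two hydrogens from an alcohol to a carbonyl group.

The alcohol is methanol, `[CH3:9][OH:8]`. Its carbon, C9, carries three hydrogens, H9 among them, and the hydroxyl oxygen O8, which carries H8. The carbonyl partner is an aldehyde, `c1cc(C[CH:5]=[O:2])ccn1`. Its carbonyl carbon, C5, bears one hydrogen, the double-bonded oxygen O2 and a methylene group. O2 has no other substituent. The methylene group joins C5 to a six-membered pyridine ring at the ring carbon para to the ring nitrogen. The ring carries no other substituent, and none of its bonds is among those that change.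

Two bonds break, H9-C9 and O8-H8, and two bonds form, H9-C5 and H8-O2. H9 passes from carbon to carbon, from C9 to C5. H8 passes from oxygen to oxygen, from O8 to O2. No bond between the two carbons or between the two oxygens appears on either side. In formaldehyde, `[CH2:9]=[O:8]`, C9-O8 rises to a double bond. In the new alcohol, `[OH:2][CH2:5]Cc1ccncc1`, C5-O2 drops to a single bond, C5 now bears the former H9 beside its own hydrogen, and O2 bears the former H8 as a new hydroxyl group.

Electronic energies in the gas phase, barriers from the separated molecules; both levels on geometries from B3LYP-D3(BJ)/def2-SVP. At B3LYP-D3(BJ)/def2-SVP this step's barrier is 20.9 kcal/mol, at B3LYP-D3(BJ)/def2-TZVP 25.8 kcal/mol: a move by +4.9 kcal/mol. That move has a median of +5.4 kcal/mol in its class (38 steps computed alike) and runs from +4.4 kcal/mol to +6.1 kcal/mol in eight of ten: this step lies inside that span. In eight of ten or more of these steps the class's median, added to the barrier at B3LYP-D3(BJ)/def2-SVP, gave the barrier at B3LYP-D3(BJ)/def2-TZVP to within 1.0 kcal/mol: on a next step of the class computed alike allow for that much. For this step too the sum came within the allowance: 26.3 kcal/mol, 0.5 kcal/mol from its barrier at B3LYP-D3(BJ)/def2-TZVP.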